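`C[C:6](C)=[CH2:9].[H]/N=[C:8](/C)[NH2:3]`

Four atoms make up the ring in which the bonds of this reaction change: C8, C9, C6 and N3. Two of them, C6 and C9, belong to the alkene `C[C:6](C)=[CH2:9]`, where C6 carries two methyl groups and C9 is the methylene end. The other two belong to the amidine `[H]/N=[C:8](/C)[NH2:3]`, in which C8 bears a methyl group, a doubly bonded imine nitrogen and the amino nitrogen N3. The product is `[H]/N=[C:8](/C)[CH2:9][C:6](C)(C)[NH2:3]`. Comparison of the drawn structures gives the list of changes. C8-C9 forms, which ties the methylene carbon to the imine carbon. N3-C6 forms, which places the amino group on the carbon that holds the two methyl groups. C8-N3 breaks, so the amino group leaves the carbon on which it started. C6-C9 drops to a single bond. In effect the alkene is inserted between C8 and N3, and the imine unit at C8 is drawn the same on both sides of the equation.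

The structures leave several things open. How high is the barrier of an exchange that runs through a ring of four atoms? Where on the path does the transition state lie? Do the bond from C8 to C9 and the bond from C8 to N3 change together, or one after the other? Does the path pass through one stage or through several?

Two conventions are needed before any number can be placed. For the bonds, the charges are IAO charges and the bond orders are of Wiberg's kind, in the IAO basis. For the energies, barriers are counted from the complex of the two partners; unless something else is named they are given in electronic energy, in the gas phase, at B3LYP-D3(BJ)/def2-SVP.

The top of the path comes next. The calculation finds a barrier in electronic energy above the complex of the two partners at B3LYP-D3(BJ)/def2-SVP in the gas phase that comes to 64.0 kcal/mol. A single-point evaluation on the same geometry yields a barrier in electronic energy above the complex of the two partners at ωB97M-V/def2-TZVP//B3LYP-D3(BJ)/def2-SVP in the gas phase that comes to 66.1 kcal/mol. As for its position, the transition state lies at 43% of the stretch of the path in which the bonds change.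

The next thing to look at is the ring just beyond the summit, where C8 is in contact with both C9 and N3. The quantities of interest are the two lengths at C8 and the length between N3 and C6, each with its bond order. In the computed path, at 50% of the stretch of the path in which the bonds change the electronic energy at B3LYP-D3(BJ)/def2-SVP in the gas phase is 62.5 kcal/mol above the complex of the two partners, with C8-C9 at 1.80 Å (bond order 0.67), N3-C6 at 1.86 Å (0.60), C8-N3 at 1.59 Å (0.76).

The question of sequence concerns the two bonds that share C8. On this matter, along the path C8-C9 changes before C8-N3. The positions at which each of them passes the midpoint of its own change make this quantitative: C8-C9 reaches half of its change at 39% of the stretch of the path in which the bonds change, and C8-N3 reaches half of its change at 64% of that stretch. Regarding the number of stages, the path runs in one stage.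

What remains is the product end of the stretch. There the attention goes to the distance between C8 and the departing N3, to the two bonds that now hold the former alkene carbons, and to the energy that is left relative to the starting complex. At that end of the computed path, at 100% of the stretch of the path in which the bonds change the electronic energy at B3LYP-D3(BJ)/def2-SVP in the gas phase is 12.3 kcal/mol above the complex of the two partners, with C8-C9 at 1.55 Å (bond order 0.97), N3-C6 at 1.48 Å (0.98), C8-N3 at 2.14 Å (0.12).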